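`CC(C)/[CH:2]=[S+:5]/[O-:9].C[C:7](C1CC1)=[CH2:8]>>CC(C)[C@H:2]1[S:5][O:9][CH2:8][C@@:7]1(C)C1CC1`

`CC(C)/[CH:2]=[S+:5]/[O-:9].C[C:7](C(F)F)=[CH2:8]>>CC(C)[C@@H:2]1[S:5][O:9][CH2:8][C@:7]1(C)C(F)F`

Read from left to right, both reactions drawn here are of one class: each is a 1,3-dipolar cycloaddition of a sulfine (a thiocarbonyl oxide) to an alkene.

One group separates the two structures: the group on C7, which is a cyclopropyl ring in the cyclopropyl member and a difluoromethyl group in the difluoromethyl member. That group stands directly on a reacting atom, C7 being one end of a bond that forms. The sulfine is identical in both members: C2 bears an isopropyl group and one hydrogen and is double-bonded to S5, and S5, formally positive, is bonded to O9, formally negative. In the alkene, C7 bears a methyl group beside the varied group and is double-bonded to C8, a methylene end. Two bonds form in both members, C2-C7 and O9-C8. C2-S5 drops to a single bond, and C7-C8 drops to a single bond; no pair of bonded atoms comes apart. Each product is a saturated five-membered ring running through C2, S5, O9, C8 and C7 and back to C2, with no formal charge on S5 or O9. In that ring, C7 carries the methyl group and the varied group, and C2 carries the isopropyl group and its hydrogen.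

A gap is called only where it is larger than 1.0 kcal/mol; both members' barriers are counted from the separated molecules; the geometries come from B3LYP-D3(BJ)/def2-SVP for both levels; the numbers compared are electronic energies in the gas phase. At B3LYP-D3(BJ)/def2-SVP the calculation gives 11.5 kcal/mol for the cyclopropyl member and 9.5 kcal/mol for the difluoromethyl member, a gap of 2.0 kcal/mol with the difluoromethyl member as the lower. At B3LYP-D3(BJ)/def2-TZVP, the cyclopropyl member has a barrier of 21.1 kcal/mol and the difluoromethyl member one of 20.2 kcal/mol, a gap of 0.9 kcal/mol: too close to call. The barriers move by +9.6 kcal/mol for the cyclopropyl member and by +10.7 kcal/mol for the difluoromethyl member between B3LYP-D3(BJ)/def2-SVP and B3LYP-D3(BJ)/def2-TZVP; the gap between the two, counted as the difluoromethyl member's barrier less the cyclopropyl member's, changes from -2.0 kcal/mol to -0.9 kcal/mol, by 1.1 kcal/mol. For the 436 pairs counted in this class, which 356 reactions make up, 9.1 kcal/mol is the median size of a barrier's move and 0.9 kcal/mol that of a gap's; eight of ten gaps move by 1.5 kcal/mol or less; counted over the 297 pairs whose gap is called at B3LYP-D3(BJ)/def2-SVP: the same order at B3LYP-D3(BJ)/def2-TZVP in 243, the other order in none, too close to call in 54; the count holds this pair too. When a further pair of the class is taken up, what the gap is at B3LYP-D3(BJ)/def2-SVP serves as the estimate at B3LYP-D3(BJ)/def2-TZVP, and 1.5 kcal/mol is what eight of ten keep within; against a gap's 0.9 kcal/mol, a barrier's own median move is 9.1 kcal/mol: twice as much or more; these numbers leave aside how near either level comes to the truth. For this pair the gap's move is 1.1 kcal/mol: within the 1.5 kcal/mol of eight in ten; the difluoromethyl member has the lower barrier at B3LYP-D3(BJ)/def2-SVP; at B3LYP-D3(BJ)/def2-TZVP the two are too close to call.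

How often such an estimate holds was counted on some computed cases of the class; for further cases it may hold less often.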